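On seeing `C[C:3]([CH3:1])=C[N:7]=[O:8]` and `C/[C-:3]=C\[N+:7]([CH3:1])=[O:8]`, the forecaster thought of a methyl shift. As drawn, the methyl carbon C1 leaves the alkene carbon C3 and ends on the nitroso nitrogen N7. C1-C3 breaks and C1-N7 forms. The product is drawn with a formal negative charge on C3 and a formal positive charge on N7, while the oxygen O8 stays on the nitrogen.

What would such a step cost? The forecaster reasoned that an alkyl group sliding across a three-atom pi framework in one event is orbitally disfavoured, so that the barrier should be very high. It reasoned further that a charge-separated product with no surroundings to support it should lie well above the neutral starting compound. From that climb the forecaster inferred a late transition state. The forming bond was expected to be fairly developed and the breaking bond considerably stretched. Both partial bonds were expected to be long against ordinary single bonds, and the forming one was expected to be the shorter of the two.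

What has to be known first is the geometry, and for that the end points are needed. The optimised structures have a C1-C3 distance of 1.50 Å at the reactant end of the path and a C1-N7 distance of 1.47 Å at the product end of the path. Where is the methyl carbon at the saddle point? Toward the nitrogen, the calculation finds a C1-N7 distance of 1.91 Å at the transition state. The forecast of 2.00 Å for C1-N7 was 0.09 Å too long, which counts as a hit. Toward the carbon it is leaving, the same structure shows a C1-C3 distance of 2.24 Å. On that second distance, the forecast of 2.20 Å for C1-C3 was 0.04 Å too short, which counts as a hit.

Distances alone do not say how far a bond has changed, and a second measure is required. A word on definitions: by bond order is meant the Wiberg bond order in the IAO basis, by charge the IAO charge, at B3LYP-D3(BJ)/def2-SVP. The saddle point carries a C1-N7 bond order of 0.53 at the transition state and a C1-C3 bond order of 0.33. Set against the end points, C1-N7 has made 54% of its change in bond order, and C1-C3 has made 69% of its change in bond order. Over both, the two forming and breaking bonds have made 61% of their change in bond order on average. As for the course of the path, the path has a single stage. Where does that place the saddle point between the two ends? The blind forecast that the transition state would be late holds: this is a late transition state.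

The charges can be asked the same way, each atom beside its own starting value. C3 goes from 0.10 e on C3 at the reactant end of the path to 0.00 e on C3 at the transition state. For the nitrogen the pair is 0.05 e on N7 at the reactant end of the path and 0.16 e on N7 at the transition state.

Only the energies remain, and they need a convention: the level is ωB97M-V/def2-TZVP//B3LYP-D3(BJ)/def2-SVP in the gas phase and the energies are given in electronic energy, unless something else is named; a barrier is counted from the minimum at the reactant end of the path. How do the two ends of the path stand to each other? Computed is a 73.2 kcal/mol reaction energy in electronic energy between the minima at the two ends of the path at ωB97M-V/def2-TZVP//B3LYP-D3(BJ)/def2-SVP in the gas phase. How high is the saddle point? The methyl shift has a barrier in electronic energy above the minimum at the reactant end of the path at ωB97M-V/def2-TZVP//B3LYP-D3(BJ)/def2-SVP in the gas phase that comes to 93.9 kcal/mol. Against that number, the blind forecast of 58.0 kcal/mol for the barrier in electronic energy above the minimum at the reactant end of the path at ωB97M-V/def2-TZVP//B3LYP-D3(BJ)/def2-SVP in the gas phase was 35.9 kcal/mol too low.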